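The ring in which the bonds change has six atoms at the saddle point, and the step that passes through it is this one: `c1ccc([C@H:8]([CH:2]=[CH2:6])[O:3][C:1]#[N:4])cc1>>c1ccc(/[CH:8]=[CH:2]\[CH2:6][N:4]=[C:1]=[O:3])cc1`. The reactant, `[CH2:6]=[CH:2][C@H:8]([O:3][C:1]#[N:4])c1ccccc1`, has a phenyl ring on C8, and C8 also bears one hydrogen, the vinyl group of C2 and C6, and O3. O3 is bonded to C1, and C1 is joined to N4 by a triple bond: the molecule ends in a cyano group held through oxygen. Along the chain of atoms, N4 stands at one end and the methylene end C6 at the other, with C1, O3, C8 and C2 between them.

The product, `[O:3]=[C:1]=[N:4][CH2:6]/[CH:2]=[CH:8]\c1ccccc1`, has the same atoms connected otherwise. N4 is bonded to C6, and C6 has a single bond to C2. C1 stands between N4 and O3 with a double bond to each, an isocyanate group. C8 keeps the phenyl ring and its hydrogen, and it is an alkene carbon, drawn with the phenyl ring and C6 on the same side of the double bond to C2. The stereocentre at C8 in the reactant has no counterpart in the product.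

Reading the two sides against each other gives the bookkeeping of the step. N4-C6 forms and O3-C8 breaks: these are the only two bonds that appear or vanish. C1-O3 rises to a double bond, and C8-C2 rises to a double bond. N4-C1 drops to a double bond, and C2-C6 drops to a single bond. The three-carbon chain is attached through C8 on the left and through C6 on the right, and the unit of O3, C1 and N4 is attached through oxygen on the left and through nitrogen on the right. The phenyl ring takes no part in this list.

No structure was relaxed in a solvent: each number there rests on single points at the gas-phase geometries and is set against the gas phase; energies are electronic, at B3LYP-D3(BJ)/def2-SVP, the barrier counted from the minimum at the reactant end of the path; 0.5 kcal/mol or less counts as about the same. The saddle point in question has C8, O3, C1, N4, C6 and C2 as its ring. The calculation gives the step a barrier of 10.4 kcal/mol in the gas phase. In acetonitrile the conductor-like model lowers the barrier by 2.4 kcal/mol and SMD lowers it by 2.8 kcal/mol. In toluene the conductor-like model lowers the barrier by 1.2 kcal/mol and SMD lowers it by 1.6 kcal/mol. Acetonitrile leaves the barrier 1.2 kcal/mol below where toluene leaves it, both in the conductor-like model. By charge is meant the IAO charge. The labelled atoms are C8, C2 and C6 of the carbon chain and O3, C1 and N4 of the unit attached to it, and at them N4-C6 forms, O3-C8 breaks, C1-O3 rises to a double bond, C8-C2 rises to a double bond, N4-C1 drops to a double bond and C2-C6 drops to a single bond. At the transition state the labelled atoms bear 0.15 e more charge, signs aside, than at the reactant end of the path. Of every 100 steps computed alike whose labelled atoms bear over 0.10 e more charge, signs aside, at the transition state, acetonitrile in the conductor-like model lowers the barrier in 64, leaves it about the same in 20 and raises it in 16: this step is one of the 64 with the lower barrier; in SMD acetonitrile lowers this step's barrier.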